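`[N-:4]=[N+:1]=[O:5].CC(C)(C)OC(=O)[CH:8]=[CH2:9]`

Two bonds have to form, O5-C8 and N4-C9, and I write them into the reaction as drawn: `[N-:4]=[N+:1]=[O:5].CC(C)(C)OC(=O)[CH:8]=[CH2:9]>>CC(C)(C)OC(=O)[C@H:8]1[O:5][N:1]=[N:4][CH2:9]1`. C8-C9 drops to a single bond. O5-N1 drops to a single bond. The ester group stays on C8. The product holds a ring of five atoms: C8, O5, N1, N4 and C9. As drawn, from left to right, this step is a 1,3-dipolar cycloaddition of nitrous oxide to an alkene.

How high is the transition state? Which kind of energy do I quote? From which zero do I count?

I commit to a baseline now. Here the level is ωB97M-V/def2-TZVP//B3LYP-D3(BJ)/def2-SVP in the gas phase, energies are told in electronic energy and a barrier is measured from the separated molecules, save where something else is named. The calculation gives a 27.9 kcal/mol barrier at ωB97M-V/def2-TZVP//B3LYP-D3(BJ)/def2-SVP in the gas phase, in electronic energy, above the separated molecules. That is my reference number.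

Now I walk through the kinds of energy, one at a time. Zero-point energy comes in, and I write down a 29.0 kcal/mol barrier at ωB97M-V/def2-TZVP//B3LYP-D3(BJ)/def2-SVP in the gas phase, in electronic energy with zero-point energy, above the separated molecules. Enthalpy is next, and I note a 28.2 kcal/mol barrier at ωB97M-V/def2-TZVP//B3LYP-D3(BJ)/def2-SVP in the gas phase, in enthalpy, above the separated molecules. Free energy is next, and I take a 39.6 kcal/mol barrier at ωB97M-V/def2-TZVP//B3LYP-D3(BJ)/def2-SVP in the gas phase, in free energy (harmonic, 1 atm), above the separated molecules.

Then the soft vibrations need care. The treatment of low modes after Grimme gives each vibration an entropy between that of a harmonic oscillator and that of a free rotor, closer to the rotor the softer the vibration, and it leaves zero-point energy and enthalpy harmonic. With that treatment the climb stands at a 40.2 kcal/mol barrier at ωB97M-V/def2-TZVP//B3LYP-D3(BJ)/def2-SVP in the gas phase, in free energy (low modes after Grimme, 1 atm), above the separated molecules. The standard state is my last switch. Harmonic free energy on that footing comes to a 37.7 kcal/mol barrier at ωB97M-V/def2-TZVP//B3LYP-D3(BJ)/def2-SVP in the gas phase, in free energy (harmonic, 1 M), above the separated molecules. The Grimme treatment on the same footing comes to a 38.3 kcal/mol barrier at ωB97M-V/def2-TZVP//B3LYP-D3(BJ)/def2-SVP in the gas phase, in free energy (low modes after Grimme, 1 M), above the separated molecules.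

Now the zero. The two partners can sit together as a complex, and the count can start there. How far apart do the two zeros lie? Counted from the complex of the two partners the barrier in electronic energy at B3LYP-D3(BJ)/def2-SVP in the gas phase is 5.1 kcal/mol higher than counted from the separated molecules. One caution: in a basis of this size each partner borrows the other's basis functions once the two are close, which lowers the complex and the transition state by a few kcal/mol against the separated molecules (basis-set superposition). I take the complex as my zero now. The climb from it comes out as a 31.8 kcal/mol barrier at ωB97M-V/def2-TZVP//B3LYP-D3(BJ)/def2-SVP in the gas phase, in electronic energy, above the complex of the two partners. In free energy with the Grimme treatment I get a 33.8 kcal/mol barrier at ωB97M-V/def2-TZVP//B3LYP-D3(BJ)/def2-SVP in the gas phase, in free energy (low modes after Grimme, 1 atm), above the complex of the two partners.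

Last, where does the step lead? The step has a 0.6 kcal/mol reaction energy at B3LYP-D3(BJ)/def2-SVP in the gas phase, in electronic energy, between the minima at the two ends of the path. The step also has a -5.4 kcal/mol reaction energy at ωB97M-V/def2-TZVP//B3LYP-D3(BJ)/def2-SVP in the gas phase, in electronic energy, between the minima at the two ends of the path.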